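In `COC(=O)[N:3]=[N+:9]=[N-:4].C[CH:7]=[CH2:8]>>COC(=O)[N:3]1[N:9]=[N:4][C@H:7](C)[CH2:8]1` two bonds form, N3-C8 and N4-C7, and as drawn neither partner has a bond that breaks outright; in the same step C8-C7 drops to a single bond and N3-N9 drops to a single bond. One partner is methyl azidoformate, an azide whose three nitrogens run in an unbranched chain from N3 through N9 to N4. N9 carries a formal positive charge and N4 a formal negative charge. N3 bears a methoxycarbonyl group, attached through its carbonyl carbon, and N4 is the open end of the chain, with no substituent. The other partner is propene. Its C7 bears a methyl group and one hydrogen, and its C8 is a methylene end with two hydrogens and no substituent. What is new in the product is a ring of five atoms, made up of the three nitrogens and the two former alkene carbons. N9 and N4 no longer carry formal charges there, and C7, now bonded to nitrogen, is drawn as a stereocentre with one configuration.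

A card (the numbers of one class's reactions, counted together) of this reaction's class rests on 33 reactions that we have computed ourselves; each is, as drawn, a 1,3-dipolar cycloaddition of an azide to an alkene; all of them pair an azide with a monosubstituted alkene; where a reaction has more than one path, the card counts the one that bonds the substituted carbon of the alkene to the terminal nitrogen of the azide. The level is ωB97M-V/def2-TZVP//B3LYP-D3(BJ)/def2-SVP in the gas phase, the energies are electronic, and a barrier counts from the separated molecules. 18.4 kcal/mol is the card's median barrier, and 16.0 kcal/mol to 23.8 kcal/mol holds eight of ten of its barriers. Estimating each member by the median of all the others gives a mean absolute error of 2.7 kcal/mol, and 45% of the members come out within two kcal/mol. For this reaction, left out of the count, the card says 18.4 kcal/mol. Computed, this reaction's barrier comes to 21.1 kcal/mol. Of the card's barriers eight in ten fill a range, and this one lies inside it. The estimate is 2.7 kcal/mol too low; this miss is about as large as the card's mean error, 2.7 kcal/mol. At the saddle point, N3-C8 spans 2.03 Å to 2.17 Å over the card's middle eight tenths, is estimated at 2.11 Å and calculated at 2.17 Å; N4-C7 spans 2.13 Å to 2.25 Å over the card's middle eight tenths, is estimated at 2.20 Å and calculated at 2.15 Å. In the calculation the two forming bonds are equally long to within 0.03 Å; the estimate makes N4-C7 the longer.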